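In `C/[N:8]=[CH:3]/[O:7][C:5](=O)c1cccc(Cl)c1>>C[N:8]([CH:3]=[O:7])[C:5](=O)c1cccc(Cl)c1`, N8-C5 forms. O7-C5 breaks in the same step. The step drawn here, read from left to right, is a Mumm rearrangement. In the reactant, O7 links two carbons, C3 on one side and the carbonyl carbon C5 on the other. C3 carries one hydrogen, a single bond to O7 and a double bond to N8, and N8 carries a methyl group. C5 carries its carbonyl oxygen and a benzene ring, with a chlorine meta to the point of attachment. N8 and O7 are both bonded to C3, and C5 passes from O7 to N8. In the product, N8 is bonded to three carbons: the methyl carbon, C3 and C5. C3-O7 rises to a double bond, and C3-N8 drops to a single bond, which makes C3 a formyl carbon. The product is an imide, with a formyl group and a meta-chlorobenzoyl group on N8. All barriers rest on electronic energies from B3LYP-D3(BJ)/def2-SVP; each barrier stands above the reactant at its lowest located minimum; the geometries are those optimised in the gas phase, and a solvent model enters by single-point energies on them. This step's barrier is 21.9 kcal/mol in a conductor-like polarizable continuum model of acetonitrile and 21.4 kcal/mol in the SMD (solvation model based on density) continuum model of acetonitrile, a shift of -0.5 kcal/mol with the change of model. Looking at all 155 counted steps of this class, this change of model moves the barrier by -0.5 kcal/mol in the median; -0.8 kcal/mol to -0.3 kcal/mol covers eight of ten steps; this step is one of the counted; it lies within that span. Where a further step of this class comes in, take 0.5 kcal/mol off its barrier in the conductor-like model of acetonitrile to estimate the one in the SMD model of acetonitrile, plus or minus 0.3 kcal/mol, the span's greatest distance from the median; the margin tells how well the one model's barrier can stand in for the other's, nothing on either model's accuracy; at 0.3 kcal/mol the margin is over half of the median's 0.5 kcal/mol: the rule says which way the barrier shifts rather than how far. For the step at hand, 21.9 kcal/mol less 0.5 kcal/mol gives 21.4 kcal/mol, the very value computed in the SMD model of acetonitrile, to the tenth; the barrier in the conductor-like model of acetonitrile, left as it is, lies 0.5 kcal/mol from the value computed in the SMD model of acetonitrile.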